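A: Of the two bonds this anion has to give up, which one changes first?

B: Put the step in front of us.

A: Here it is: `Fc1cc(F)cc(-c2cc3[c:3]([C:7](=[O:6])[O-:8])[n:5][o:4][c:9]3cc2F)c1>>[O:6]=[C:7]=[O:8].Fc1cc(F)cc(-c2cc([C:3]#[N:5])[c:9]([O-:4])cc2F)c1`

B: The step drawn here, read from left to right, is a Kemp decarboxylation, in which a 1,2-benzisoxazole-3-carboxylate loses carbon dioxide as the N-O bond breaks, drawn as one step.

A: The reactant has a five-membered ring fused to a six-membered ring. The six-membered ring carries a fluorine and a difluorophenyl group. In the fused system, C3 carries the carboxylate group, N5 is bonded to O4, and O4 is bonded to C9.

B: What has to go?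

A: Two bonds break: C7-C3, which frees the carboxylate carbon as carbon dioxide, and N5-O4, which opens the ring. In the drawn product, C3-N5 is the triple bond of a cyano group, and O4 is the anionic oxygen on C9. O8-C7 rises to a double bond.

B: That leaves questions open. Does the path pass through an intermediate on the way? And which ring atom takes up the negative charge as the ring opens?

A: Start with the geometry. The reactant has a C7-C3 distance of 1.53 Å at the reactant end of the path and an N5-O4 distance of 1.41 Å. The saddle point has 1.79 Å for C7-C3 and 2.09 Å for N5-O4 at the transition state. For what comes next, charges are IAO charges and bond orders are Wiberg bond orders in the IAO basis, at B3LYP-D3(BJ)/ma-def2-SVP (with p functions on hydrogen).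

B: And the bond orders at that saddle point?

A: The bond order of N5-O4 at the transition state, 0.37, is smaller than that of C7-C3, 0.52. In terms of progress, C7-C3 has covered 43% of the way to its product bond order at the transition state, and N5-O4 has covered 65% of the way to its product bond order.

B: Now the whole path. Is there a stop on the way, and what is the sequence?

A: Along the path the bonds change in one stage. As for the sequence, along the path N5-O4 changes before C7-C3. The saddle point is central, and the calculation assigns a synchronicity of 0.80 at the transition state.

B: Then the charge. Look at the two atoms of the opening bond.

A: O4 starts with a charge of -0.20 e on O4 at the reactant end of the path, and the saddle point carries a charge of -0.49 e on O4 at the transition state. N5 starts with a charge of -0.15 e on N5 at the reactant end of the path, and the saddle point carries a charge of -0.20 e on N5 at the transition state.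

B: How high is the climb, and how does it depend on the functional?

A: The setting, unless another is named: free energy (low modes after Grimme, 1 atm), ωB97M-V/def2-TZVP//B3LYP-D3(BJ)/ma-def2-SVP (with p functions on hydrogen), a conductor-like polarizable continuum model of acetonitrile, with a barrier measured from the minimum at the reactant end of the path; the geometries were optimised in that medium too. With the saddle point and the minima on both sides kept as optimised at B3LYP-D3(BJ)/ma-def2-SVP (with p functions on hydrogen), the barrier in free energy (low modes after Grimme, 1 atm) above the minimum at the reactant end of the path in a conductor-like polarizable continuum model of acetonitrile comes to 15.4 kcal/mol at B3LYP-D3(BJ)/ma-def2-SVP (with p functions on hydrogen), 12.5 kcal/mol at B3LYP-D3(BJ)/def2-TZVP, 24.3 kcal/mol at M06-2X/def2-TZVP, 21.9 kcal/mol at ωB97X-D/def2-TZVP and 23.2 kcal/mol at ωB97M-V/def2-TZVP.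

B: What does the medium do to that climb?

A: Compared with the gas phase, the barrier, counted from the reactant at its lowest located minimum, rises by 13.4 kcal/mol on the way from the gas phase into a conductor-like polarizable continuum model of acetonitrile, at B3LYP-D3(BJ)/ma-def2-SVP (with p functions on hydrogen), both on the geometries optimised in a conductor-like polarizable continuum model of acetonitrile, in electronic energy.

B: And where does the step end?

A: It ends with a reaction energy that comes to -34.3 kcal/mol between the minima at the two ends of the path, in free energy (low modes after Grimme, 1 atm) at ωB97M-V/def2-TZVP//B3LYP-D3(BJ)/ma-def2-SVP (with p functions on hydrogen) in a conductor-like polarizable continuum model of acetonitrile.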